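`CC[C:4](=[CH2:2])[CH2:6][O:1][S@@:5](=O)c1ccccc1`

Five reacting atoms make the ring I have to watch: O1, S5, C2, C4 and C6. I write the step down as drawn: `CC[C:4](=[CH2:2])[CH2:6][O:1][S@@:5](=O)c1ccccc1>>CC[C:4]([CH2:2][S:5](=O)(c1ccccc1)=[O:1])=[CH2:6]`. Now I read it from left to right, bond by bond. C6-O1 breaks. C2-S5 forms. C2-C4 drops to a single bond. C4-C6 rises to a double bond. O1-S5 rises to a double bond. The sulfur ends up bonded to C2, to two oxygens and to the phenyl ring. The step drawn here, read from left to right, is a [2,3] rearrangement of an allyl sulfinate to an allyl sulfone.

That settles the structures. Now the open questions. How high is the saddle point? Which of several correct numbers do I call the barrier? Does that number move when I switch the kind of energy? From which minimum do I count? Where does the step end?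

I need a convention, and I fix it here: energies are given in electronic energy at ωB97M-V/def2-TZVP//B3LYP-D3(BJ)/def2-SVP in the gas phase and a barrier is counted from the reactant at its lowest located minimum, unless something else is named. Bare electronic energy is my anchor. The saddle point stands at a barrier of 36.2 kcal/mol at ωB97M-V/def2-TZVP//B3LYP-D3(BJ)/def2-SVP in the gas phase, in electronic energy, above the reactant at its lowest located minimum.

I take the kinds of energy one at a time. Zero-point energy comes next, and I note a barrier of 34.5 kcal/mol at ωB97M-V/def2-TZVP//B3LYP-D3(BJ)/def2-SVP in the gas phase, in electronic energy with zero-point energy, above the reactant at its lowest located minimum. Enthalpy is my next stop, with a barrier of 34.4 kcal/mol at ωB97M-V/def2-TZVP//B3LYP-D3(BJ)/def2-SVP in the gas phase, in enthalpy, above the reactant at its lowest located minimum. Then comes free energy, where I write down a barrier of 34.2 kcal/mol at ωB97M-V/def2-TZVP//B3LYP-D3(BJ)/def2-SVP in the gas phase, in free energy (harmonic, 1 atm), above the reactant at its lowest located minimum. I treat the low modes apart and get a barrier of 34.4 kcal/mol at ωB97M-V/def2-TZVP//B3LYP-D3(BJ)/def2-SVP in the gas phase, in free energy (low modes after Grimme, 1 atm), above the reactant at its lowest located minimum.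

One choice remains, the reference. The standard state of a dissolved species is the reference concentration at which its free energy is quoted. On that footing the harmonic treatment gives a barrier of 34.2 kcal/mol at ωB97M-V/def2-TZVP//B3LYP-D3(BJ)/def2-SVP in the gas phase, in free energy (harmonic, 1 M), above the reactant at its lowest located minimum. The low-mode treatment gives a barrier of 34.4 kcal/mol at ωB97M-V/def2-TZVP//B3LYP-D3(BJ)/def2-SVP in the gas phase, in free energy (low modes after Grimme, 1 M), above the reactant at its lowest located minimum.

Now the zero of the count. One molecule rearranges here, so no partner and no complex enter. So far every barrier has started from the reactant at its lowest located minimum. The path itself starts from a minimum of its own, and from there I count a barrier of 36.5 kcal/mol at ωB97M-V/def2-TZVP//B3LYP-D3(BJ)/def2-SVP in the gas phase, in electronic energy, above the minimum at the reactant end of the path.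

Last question: where does the step lead? The step shows a -13.2 kcal/mol reaction energy at ωB97M-V/def2-TZVP//B3LYP-D3(BJ)/def2-SVP in the gas phase, in electronic energy, between the minima at the two ends of the path. The same path shows a 0.8 kcal/mol reaction energy at B3LYP-D3(BJ)/def2-SVP in the gas phase, in electronic energy, between the minima at the two ends of the path.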